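Right, the drawing comes first. The step as drawn is `COC(=O)[C:5]1=[C:10](c2cccc(Cl)c2)[O:2][C:1](=[O:6])[C:9]1=[O:4]>>COC(=O)[C:5]([C:10](c1cccc(Cl)c1)=[O:2])=[C:9]=[O:4].[C-:1]#[O+:6]`.

I read the reactant ring atom by atom. It has five members: O2, C1, C9, C5 and C10. C1 sits between O2 and C9 and carries the carbonyl oxygen O6. C9 carries a second carbonyl oxygen, O4. So two carbonyl carbons, C1 and C9, stand side by side in the ring. C5 is the neighbour of C9 and bears the methyl ester group. C10 bears the chlorophenyl ring. It is joined to O2 on one side and to C5 by a double bond on the other.

As drawn, from left to right, this step is a loss of carbon monoxide from a furan-2,3-dione to an alpha-oxoketene.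

Now the bonds. O2-C1 breaks. C1-C9 breaks. I count two broken bonds. C1 leaves with O6 as carbon monoxide, and C1-O6 rises to a triple bond. That takes the ring apart. What remains is an open chain around C5. O2-C10 rises to a double bond, which gives the ketone on C10. C9-C5 rises to a double bond, which gives the ketene unit with O4 on C9. C5-C10 drops to a single bond. C5 keeps the ester group, and C10 keeps the chlorophenyl ring.

I have the structures. What I lack are the heights and the timing along the path. I fix my terms now. Barriers are counted from the minimum at the reactant end of the path; unless something else is named they are given in electronic energy, in the gas phase, at B3LYP-D3(BJ)/def2-SVP. Charges are IAO charges and bond orders are Wiberg bond orders in the IAO basis. The path has a single stage.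

I watch C1, the atom that has to part from both O2 and C9. In the calculation, at 3% of the stretch of the path in which the bonds change the electronic energy at B3LYP-D3(BJ)/def2-SVP in the gas phase is 8.8 kcal/mol above the minimum at the reactant end of the path, with O2-C1 at 1.49 Å (bond order 0.85), C1-C9 at 1.62 Å (0.84).

Where does the transition state lie? The transition state comes at 48% of the stretch of the path in which the bonds change. Judged by how far the bond changes have come at the transition state, 68% on average (under 40% early, over 60% late), the transition state is late; the per cent of the stretch says where it lies on the way, which is another measure.

How high is that point? The calculation puts the climb at a 30.5 kcal/mol barrier in electronic energy above the minimum at the reactant end of the path at B3LYP-D3(BJ)/def2-SVP in the gas phase. Beside it stands a 27.4 kcal/mol barrier in electronic energy above the minimum at the reactant end of the path at ωB97M-V/def2-TZVP//B3LYP-D3(BJ)/def2-SVP in the gas phase.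

I return to O2-C1 and C1-C9. On the computed path, at 49% of the stretch of the path in which the bonds change the electronic energy at B3LYP-D3(BJ)/def2-SVP in the gas phase is 30.4 kcal/mol above the minimum at the reactant end of the path, with O2-C1 at 2.08 Å (bond order 0.23), C1-C9 at 2.09 Å (0.35). The point at 49% of that stretch is not the path's end: its energy stands 12.4 kcal/mol above the minimum at the product end of the path. The step carries a reaction energy of 18.0 kcal/mol in electronic energy between the minima at the two ends of the path at B3LYP-D3(BJ)/def2-SVP in the gas phase.

Which of the two breaking bonds has come further at the transition state? At the transition state, O2-C1 is further along than C1-C9.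

Do the two change together or one after the other? Along the path C1-C9 lags behind O2-C1. O2-C1 reaches half of its change at 26% of the stretch of the path in which the bonds change, and C1-C9 reaches half of its change at 42% of that stretch. This step's reaction energy is better taken from ωB97M-V/def2-TZVP, which on the same geometries gives +9.0 kcal/mol.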